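`COC(=O)[c:6]1c(=O)o[cH:8][cH:5][cH:1]1.FC(F)(F)C(F)(F)[CH:9]=[CH2:3]`

On the pyrone ring, the ester group sits on C6, and C6 is also bonded to the lactone carbonyl carbon. C8 carries a hydrogen and is bonded to the ring oxygen. The ring has six atoms: C1 and C5 link C6 to C8 on one side, and the lactone carbonyl carbon and the ring oxygen link them on the other. On the alkene, C9 bears the pentafluoroethyl group and C3 is a methylene end.

Drawn out, the step is `COC(=O)[c:6]1c(=O)o[cH:8][cH:5][cH:1]1.FC(F)(F)C(F)(F)[CH:9]=[CH2:3]>>COC(=O)[C@@:6]12C(=O)O[C@@H:8]([CH:5]=[CH:1]1)[C@H:9](C(F)(F)C(F)(F)F)[CH2:3]2`.

As drawn, from left to right, this step is a Diels-Alder reaction of a 2-pyrone with an alkene.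

Two bonds form, C6-C3 and C8-C9. C3-C9 drops to a single bond, and C1-C5 rises to a double bond.

What should such a path look like? The forecaster reasoned that the path would run in a single stage, since no bond would be broken in the step. The forecaster judged both partners electronically deactivated and poorly matched. The pyrone should be poor in electrons through its lactone carbonyl and ester, and the alkene should gain no donor help from its pentafluoroethyl group. It expected that mismatch to raise the barrier. It reasoned that C3 would be the most exposed end of the alkene. The forecaster argued that the ester on C6 would polarize the diene toward that methylene end. It expected C6-C3 to form earlier along the path, with C8-C9 lagging. The forecaster expected a central transition state, since the reaction would be mildly exothermic at most against a raised barrier.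

Now the calculation. What follows is electronic energy at B3LYP-D3(BJ)/def2-SVP in the gas phase wherever nothing else is named, with each barrier counted from the complex of the two partners. The charges are IAO charges and the bond orders are of Wiberg's kind, in the IAO basis.

Look to the pairs C6-C3 and C8-C9: 27% into the stretch of the path in which the bonds change, the electronic energy at B3LYP-D3(BJ)/def2-SVP in the gas phase stands at 18.8 kcal/mol above the complex of the two partners; C6-C3 is 2.44 Å long (bond order 0.14), C8-C9 is 2.45 Å long (0.13).

Where does the transition state lie? The transition state lies at 50% of the stretch of the path in which the bonds change. The blind forecast that the transition state would be central does not hold: judged by how far the bond changes have come, the transition state is early.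

Do C6-C3 and C8-C9 change one after the other? The forecast that C6-C3 would change before C8-C9 along the path stays open: the calculation does not settle it. At the transition state, C8-C9 and C6-C3 are about equally far along.

Regarding the shape of the path, the blind forecast that the path would run in one stage holds: the path runs in one stage.

How high is the barrier? The calculation gives a 26.5 kcal/mol barrier in electronic energy above the complex of the two partners at ωB97M-V/def2-TZVP//B3LYP-D3(BJ)/def2-SVP in the gas phase. Beside it stands a 23.7 kcal/mol barrier in electronic energy above the complex of the two partners at B3LYP-D3(BJ)/def2-SVP in the gas phase. The blind forecast of 26.0 kcal/mol for the barrier in electronic energy above the complex of the two partners at B3LYP-D3(BJ)/def2-SVP in the gas phase lies 2.3 kcal/mol over the calculated value.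

Return to C6-C3 and C8-C9: 98% into the stretch of the path in which the bonds change, the electronic energy at B3LYP-D3(BJ)/def2-SVP in the gas phase stands at 7.3 kcal/mol below the complex of the two partners; C6-C3 is 1.72 Å long (bond order 0.88), C8-C9 is 1.65 Å long (0.91).

The point at 98% of that stretch is not the path's end: its energy stands 10.7 kcal/mol above the minimum at the product end of the path. Last comes a reaction energy in electronic energy between the minima at the two ends of the path at B3LYP-D3(BJ)/def2-SVP in the gas phase that comes to -18.0 kcal/mol.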